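The ring of atoms in which the bonds change belongs to the saddle point of the reaction `C=C(C)[C:3](C)([OH:4])[O:1][CH2:5]C>>C=C(C)[C:3](C)=[O:1].C[CH2:5][OH:4]`, and it has four members: C3, O1, C5 and O4. What changes in this step is this: a carbon-oxygen bond forms, two carbon-oxygen bonds break and a carbon-oxygen single bond becomes a double bond; the class of this step holds steps that start from one molecule, taken from two public data sets and computed anew, that share one pattern of such changes with it. The class takes in which changing bonds share an atom and leaves out all else in a structure; in size the members go up to 10 non-hydrogen atoms. The reactant is a hemiketal, a single molecule in which C3 bears four groups: a methyl group, an isopropenyl group, the hydroxyl oxygen O4 and the ether oxygen O1. The carbon-carbon double bond of the isopropenyl group starts at the carbon bonded to C3. O1 is the atom shared by C3 and C5, and C5 is the methylene carbon of an ethyl group. O4 holds one hydrogen and is bonded to C3 alone. Two bonds break: O4-C3, which parts the hydroxyl oxygen from C3, and C5-O1, which parts the ethyl group from O1. One bond forms, C5-O4, and it joins the ethyl group to the hydroxyl oxygen. C3-O1 rises to a double bond. The single molecule becomes two: methyl isopropenyl ketone, in which C3 is a carbonyl carbon with O1 as its oxygen, and ethanol, in which C5 now bears the hydroxyl group. Both barriers count from the minimum at the reactant end of the path, at B3LYP-D3(BJ)/def2-SVP in the gas phase, with geometries and harmonic frequencies of that level; in this class one molecule passes through the saddle point. A barrier with zero-point energy is the electronic barrier plus the change in the energy that vibrations retain at absolute zero. This step's barrier is 74.3 kcal/mol in electronic energy and 71.6 kcal/mol with zero-point energy: a correction of -2.7 kcal/mol. Counted over 110 of the class's steps, the correction has a median of -2.7 kcal/mol; the middle four fifths reach from -3.4 kcal/mol to -1.6 kcal/mol; the step told here lies inside that range. An estimate for a further step of the class: its electronic barrier with 2.7 kcal/mol taken off, give or take 1.1 kcal/mol; at least four counted steps in five bear that out. On this step the rule predicts 71.6 kcal/mol, the calculation finds 71.6 kcal/mol, 0.0 kcal/mol away, inside the margin.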